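Let us put the step on the board: `C[C:6]#[CH:2].C1CC([S:1][OH:7])C1>>C/[CH:6]=[CH:2]/[S@@:1](C1CCC1)=[O:7]`. We start with what sits on the reacting atoms. On the left, C6 carries a methyl group, and C2, the end of the alkyne, carries its own hydrogen. S1 carries a four-membered carbon ring and O7, and O7 carries H7. On the right, the methyl group is still on C6, which now also holds the former H7. S1 stands on C2, keeps its ring and is doubly bonded to O7. Counting off the drawing, two bonds form, C6-H7 and C2-S1, and one breaks, O7-H7. C6-C2 is drawn triple on the left and double on the right.

As drawn, from left to right, this step is a syn addition of a sulfenic acid to an alkyne over five centres, giving the vinyl sulfoxide.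

The saddle point of this step and the minima on both sides are optimised at B3LYP-D3(BJ)/def2-SVP, and each of the other levels we use is a single point on those geometries. What happens to the barrier when we keep those structures and change the level? How high does it stand at each level? And what becomes of the reaction energy?

The setting, unless another is named: electronic energy, B3LYP-D3(BJ)/def2-SVP, the gas phase, with a barrier measured from the separated molecules.

We begin with the shifts, reading the level names from left to right. In the first change the name of the functional stays and the basis set is replaced. From B3LYP-D3(BJ)/def2-SVP to B3LYP-D3(BJ)/6-31G(d)//B3LYP-D3(BJ)/def2-SVP the barrier, counted from the separated molecules, moves by 0.0 kcal/mol: the two values count as about the same; both barriers are in electronic energy in the gas phase. The second change replaces the functional and the basis set at once. From B3LYP-D3(BJ)/def2-SVP to M06-2X/def2-TZVP//B3LYP-D3(BJ)/def2-SVP the barrier, counted from the separated molecules, rises by 6.3 kcal/mol; both barriers are in electronic energy in the gas phase.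

Now we write the barriers themselves on the board, in the same order of levels. Keeping the structures of the saddle point and of the minima on both sides as B3LYP-D3(BJ)/def2-SVP gave them, the barrier in electronic energy above the separated molecules in the gas phase is 11.2 kcal/mol at B3LYP-D3(BJ)/def2-SVP, 11.2 kcal/mol at B3LYP-D3(BJ)/6-31G(d) and 17.5 kcal/mol at M06-2X/def2-TZVP.

That leaves the energy balance between the two sides of the step, again level by level. For the alkyne and the acid going over to the vinyl sulfoxide, we start from a reaction energy of -26.4 kcal/mol between the separate, relaxed molecules of the two sides, in electronic energy at B3LYP-D3(BJ)/def2-SVP in the gas phase. Next comes a reaction energy of -31.5 kcal/mol between the separate, relaxed molecules of the two sides, in electronic energy at B3LYP-D3(BJ)/6-31G(d)//B3LYP-D3(BJ)/def2-SVP in the gas phase. Then comes a reaction energy of -27.6 kcal/mol between the separate, relaxed molecules of the two sides, in electronic energy at M06-2X/def2-TZVP//B3LYP-D3(BJ)/def2-SVP in the gas phase.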